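The ring of reacting atoms at the saddle point has five members, and all five can be picked out of the labelled reaction: `Clc1ccc([CH:9]=[N+:3]=[N-:1])cc1.c1cc([C:4]#[CH:7])ccn1>>Clc1ccc([C@@H:9]2[N:3]=[N:1][C:4](c3ccncc3)=[CH:7]2)cc1`.

As drawn, from left to right, this step is a 1,3-dipolar cycloaddition of a diazo compound to an alkyne.

Which atom is which? C9 carries a hydrogen and the chlorophenyl ring, N3 is the central nitrogen of the diazo group, and N1 is its terminal nitrogen. C4 and C7 are the two alkyne carbons: C4 bears the pyridine ring and C7 bears a hydrogen. Two bonds form, C9-C7 and N1-C4. C9-N3 drops to a single bond. C7-C4 is drawn triple in the alkyne and double in the product.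

The saddle point and the minima on both sides were optimised at B3LYP-D3(BJ)/def2-SVP, and every other level is a single point on those structures. How high is the barrier at the level of the geometry? Energies are given in electronic energy at B3LYP-D3(BJ)/def2-SVP in the gas phase and a barrier is counted from the separated molecules, unless something else is named. This step has a barrier of 11.7 kcal/mol above the separated molecules, in electronic energy at B3LYP-D3(BJ)/def2-SVP in the gas phase.

What do the two other levels give for this saddle point? The single point with the second basis set yields a barrier of 13.6 kcal/mol above the separated molecules, in electronic energy at B3LYP-D3(BJ)/def2-TZVP//B3LYP-D3(BJ)/def2-SVP in the gas phase. The single point with a different functional and a different basis set yields a barrier of 15.2 kcal/mol above the separated molecules, in electronic energy at ωB97X-D/6-311+G(d,p)//B3LYP-D3(BJ)/def2-SVP in the gas phase.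

And what of the whole step, from the reactants to the product? At the level of the geometry the calculation arrives at a reaction energy of -50.0 kcal/mol between the separate, relaxed molecules of the two sides, in electronic energy at B3LYP-D3(BJ)/def2-SVP in the gas phase. The second basis set yields a reaction energy of -45.0 kcal/mol between the separate, relaxed molecules of the two sides, in electronic energy at B3LYP-D3(BJ)/def2-TZVP//B3LYP-D3(BJ)/def2-SVP in the gas phase. The different functional and basis set yield a reaction energy of -54.1 kcal/mol between the separate, relaxed molecules of the two sides, in electronic energy at ωB97X-D/6-311+G(d,p)//B3LYP-D3(BJ)/def2-SVP in the gas phase.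

How far apart do the barriers stand? The levels come in the same order as before. For the second basis set, with B3LYP-D3(BJ)/def2-SVP as the reference, B3LYP-D3(BJ)/def2-TZVP//B3LYP-D3(BJ)/def2-SVP gives a barrier, counted from the separated molecules, that is 1.9 kcal/mol higher, in electronic energy in the gas phase. For the different functional and basis set, with B3LYP-D3(BJ)/def2-SVP as the reference, ωB97X-D/6-311+G(d,p)//B3LYP-D3(BJ)/def2-SVP gives a barrier, counted from the separated molecules, that is 3.5 kcal/mol higher, in electronic energy in the gas phase.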